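A benzene ring is fused to a pyranone ring to give a chromone core, and a saturated piperidine ring hangs from that core through a dithiocarbamate link: `c12c(c(=O)c(co1)SC([N:4]1[CH2:1][CH2:6][CH2:2][CH2:3][CH2:5]1)=S)cc(cc2)Cl`. The chlorine atom sits on the benzene ring, opposite the fusion carbon that carries the ring oxygen. On the pyranone ring, the carbon beside the ketone carbon holds a sulfur atom, and that sulfur is bonded to a thiocarbonyl carbon, which in turn is bonded to N4. The fused rings lie outside the moving part, which is the saturated ring C1-C6-C2-C3-C5-N4. The motion is a piperidine ring leaving its chair. Every ring position apart from N4 is a methylene carbon, with C1 and C5 flanking the nitrogen and C2 standing opposite it. The ring therefore carries a single substituent, the thiocarbonyl carbon on N4, and this group sits directly on the motion. The neural network potential OrbMol v2 supplied both energies and geometries. The drawing leaves several questions open. In what shape does the ring begin, and in what shape does it come to rest? Does the geometry at N4 alter as the carbons fold? How puckered is the ring at the saddle point? What energy does the step demand? The potential mimics ωB97M-V in def2-TZVPD. The ring starts as a chair and finishes as a twist-boat. The angle sum at N4 is about 360° in the chair, 360° in the transition state and about 360° in the twist-boat. The ring's puckering amplitude reads 0.62 Å in the transition structure, against 0.58 Å in the chair and 0.78 Å in the twist-boat. Counting starts at the first minimum, with gas-phase electronic energy. On this path the ring crosses a 5.9 kcal/mol barrier. The barrier belongs to a single initial conformer. The second minimum sits 3.1 kcal/mol above the first. The same profile holds a barrier of 2.8 kcal/mol for the way back. The step ends before the other chair, which was not calculated.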